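Start at the reactant end of the path, before any bond has started to change. The whole reaction as drawn is `O=[c:2]1[o:6][n:8][c:7](-[c:4]2cccc(-c3ccncc3)c2)[o:3]1>>O=[C:2]=[O:6].c1cc(-c2ccncc2)c[c:4]([N:8]=[C:7]=[O:3])c1`. The step drawn here, read from left to right, is a loss of carbon dioxide from a dioxazolone to an isocyanate (the Lossen type).

On the left stands one molecule, `O=[c:2]1[o:6][n:8][c:7](-[c:4]2cccc(-c3ccncc3)c2)[o:3]1`. At its core is a ring of five atoms, and the reacting atoms can be read off by walking round it. C2 is a carbonyl carbon: it carries an oxygen outside the ring, which has no label, and it is bonded to the two ring oxygens, O6 and O3. From O6 the ring goes on to N8. N8 is joined to C7 by the ring's carbon-nitrogen double bond, and C7 closes the ring through O3 back to C2.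

The substituents are quickly counted. N8, O6 and O3 carry nothing outside the ring. C7 carries a benzene ring, attached through C4. The two ring carbons next to C4 each bear a hydrogen. One carbon further round, meta to C4, the benzene ring bears a pyridine ring, attached through the carbon opposite its nitrogen.

On the right stand two molecules. One is carbon dioxide, `O=[C:2]=[O:6]`, made of C2, O6 and the unlabelled carbonyl oxygen. The other is the isocyanate, `c1cc(-c2ccncc2)c[c:4]([N:8]=[C:7]=[O:3])c1`, in which a chain of N8, C7 and O3 hangs on the benzene ring at C4. The pyridine ring sits where it sat on the left.

Comparing the two sides, one bond forms and three break. C4-N8 is the new bond, and C4-C7 breaks, so the benzene ring leaves C7 and ends up on N8, its neighbour in the ring. N8-O6 breaks, which opens the ring between nitrogen and oxygen. C2-O3 breaks as well, and that cuts C2 and O6 loose from the rest. Two more bonds change in the same step: C7-O3 rises to a double bond, and O6-C2 rises to a double bond. The carbon-nitrogen double bond of the ring stays in place and becomes part of the isocyanate.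

Energies are electronic, at B3LYP-D3(BJ)/def2-SVP in the gas phase, counted from the minimum at the reactant end of the path; how far a bond has come means the share made of its change in Wiberg bond order between the path's two ends. 42.3 kcal/mol up to the saddle point, -46.1 kcal/mol from end to end of the path. The saddle point has C4-N8 at 2.15 Å (bond order 0.17), C4-C7 at 1.53 Å (bond order 0.85), N8-O6 at 1.93 Å (bond order 0.35) and C2-O3 at 2.14 Å (bond order 0.20). At the saddle point the four forming and breaking bonds have come 45% of their way on the mean; its class, 206 steps computed alike, has a median of 45%, with eight of ten from 44% to 46%: this step lies at that median. These steps split at their median reaction energy, -46.1 kcal/mol: the more downhill half has its saddle points at a median of 45%, the other half at 45%: within a point of each other: in this class the two halves do not part; this step is of the more downhill half. Three classes computed alike, in the order of their median reaction energies, each with that median and with the median of how far the bonds have come at its saddle points: this step's own class, 206 steps: -46.1 kcal/mol, 45%; 468 steps of the kind a 1,3-dipolar cycloaddition of an azide to an alkene: -20.4 kcal/mol, 35%; 159 steps of the kind a loss of dihydrogen from a five-membered ring (a 1,4-elimination across the ring): +9.0 kcal/mol, 47%. A next step of this step's class has one point to allow for around the class's median: eight of ten or more of its steps keep within that.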